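The diene `CC(=O)O/[CH:8]=[CH:1]/[CH:3]=[CH2:9]` is a chain of four carbons, C8, C1, C3 and C9, drawn with one double bond between C8 and C1 and another between C3 and C9. C9 is a methylene end. C8 carries one hydrogen and the ester oxygen of an acetate group. The dienophile `N#C/[CH:4]=[CH:2]\C#N` has two carbons, C4 and C2, joined by a double bond, and each of them carries one cyano group, the two drawn cis. The two diene ends thus differ: one bears the ester oxygen and the other bears hydrogens alone, while both dienophile carbons bear the same group.

What must change? C9 meets C4 and C8 meets C2, so C9-C4 forms and C8-C2 forms, and a ring of six atoms closes. C1-C3 rises to a double bond, while C9-C3, C1-C8 and C4-C2 each drop to a single bond.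

Where do the two paths part? They make the same bonds and go by two names, exo and endo. On both, the reacting atoms form a ring of six atoms at the transition state. The exo product `CC(=O)O[C@@H:8]1[CH:1]=[CH:3][CH2:9][C@@H:4](C#N)[C@H:2]1C#N` and the endo product `CC(=O)O[C@H:8]1[CH:1]=[CH:3][CH2:9][C@@H:4](C#N)[C@H:2]1C#N` differ in the drawn configuration at C8, the carbon that bears the ester oxygen.

What should the cyano groups do on each path? The forecaster reasoned that the two groups would move together, being cis on the dienophile. On the endo path they should lie beneath the developing C1-C3 double bond. The forecaster thought that weak overlap with the central diene carbons and dispersion contact would help there. On the exo path a cyano group on C2 should come near the ester oxygen on C8, in what the forecaster judged a mildly repulsive contact. The forecaster expected that the endo path would have the lower barrier, and it guessed a definite size for the gap between the two.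

Energies enter here. What follows is electronic energy at ωB97M-V/def2-TZVP on geometries from B3LYP-D3(BJ)/def2-SVP in the gas phase wherever nothing else is named, with each barrier counted from the separated molecules. On the order of the two barriers in the calculation, the blind forecast that the endo path would have the lower barrier holds: the barrier in electronic energy above the separated molecules at ωB97M-V/def2-TZVP//B3LYP-D3(BJ)/def2-SVP in the gas phase on the endo path, 13.4 kcal/mol, is lower than that on the exo path, 17.7 kcal/mol.

The blind forecast of 2.0 kcal/mol for the gap by which the endo path would lie below the other, both barriers taken in electronic energy above the separated molecules at ωB97M-V/def2-TZVP//B3LYP-D3(BJ)/def2-SVP in the gas phase, came out 2.3 kcal/mol too small.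

Computed as a gap, the barrier in electronic energy above the separated molecules at ωB97M-V/def2-TZVP//B3LYP-D3(BJ)/def2-SVP in the gas phase of the exo path lies 4.3 kcal/mol above that of the endo path. The endo path is favoured over the exo path, of the paths computed.

On the product side, the reaction energy in electronic energy between the separate, relaxed molecules of the two sides at ωB97M-V/def2-TZVP//B3LYP-D3(BJ)/def2-SVP in the gas phase on the endo path, -48.5 kcal/mol, and that on the exo path, -48.6 kcal/mol, are about the same.

Then the transition states themselves: how far have the bonds come there? Bond orders are Wiberg bond orders in the IAO basis, at B3LYP-D3(BJ)/def2-SVP. In the calculation, the transition state is early in both paths. For the two forming bonds, C9-C4 and C8-C2, the two paths are about the same in the mean share of their change in bond order that the two forming bonds have made, the share of its change in bond order that C9-C4 has made and the share of its change in bond order that C8-C2 has made, all at the transition state.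

Next comes the synchronicity of the two paths: the synchronicity at the endo transition state, 0.79, is smaller than that at the exo transition state, 0.90.

One more pair of barriers remains: the barrier in electronic energy above the separated molecules at B3LYP-D3(BJ)/def2-SVP in the gas phase on the endo path, 7.3 kcal/mol, is lower than that on the exo path, 11.4 kcal/mol.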